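The forecaster pictured a chain of three nitrogens with two unequal ends. The step under discussion is drawn as `CC[N-:2]/[N+:6](C)=[N:9]/C.Cl[C:3]#[CH:4]>>CC[N:2]1[N:6](C)[N:9](C)[C:3](Cl)=[CH:4]1`. The step drawn here, read from left to right, is a 1,3-dipolar cycloaddition of an azimine to an alkyne. Partner A is `CC[N-:2]/[N+:6](C)=[N:9]/C`, which bears N2, N6 and N9, and partner B is `[CH:4]#[C:3]Cl`, which bears C3 and C4.

The drawing fixes several things before any energy enters. N2 carries the formal negative charge and an ethyl group, N6 carries the formal positive charge and a methyl group, and N9 carries a methyl group. C3 bears the chlorine and C4 bears the hydrogen. The new bonds are N9-C3 and N2-C4. N9-N6 drops to a single bond, and the triple bond C3-C4 appears as a double bond in the product, a ring of three nitrogens and two carbons.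

The forecaster reasoned that the formal negative charge and the ethyl group should make N2 the nucleophilic end, and that N2 should lead the attack. It reasoned that the chlorine on C3 should polarise the triple bond and should place developing negative charge on C3, and that N2 should therefore bond to C4. The forecaster pictured N9 as an electron-deficient terminus that would close onto a carbanion-like C3. The forecaster concluded that N2-C4 should be considerably more advanced at the transition state than N9-C3, and that N2-C4 should be the shorter distance with N9-C3 noticeably longer. The forecaster expected a transition state roughly midway along the path, with one bond well developed and the other only beginning. The forecaster reasoned that an azimine should be a reactive dipole with a small gap to the alkyne. It judged the barrier above the complex from that gap and from the small size of partner B.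

Three questions stand open at this point: how long the two new bonds are at the saddle point, where that point lies on the path, and how high it stands. The discussion takes them in that sequence and stays with this single step.

The calculation locates a saddle point with a single imaginary frequency of 407i cm-1, and the path has a single stage. The reacting atoms form a ring of five atoms there. At the N9 end of that ring, the optimised structure has N9-C3 measuring 2.16 Å at the transition state. The forecast of 2.45 Å for N9-C3 came out 0.29 Å too long. The bond from the other end of the dipole shows N2-C4 measuring 2.21 Å. On that distance, the forecast of 2.05 Å for N2-C4 came out 0.16 Å too short. Side by side, N9-C3 at the transition state, 2.16 Å, is shorter than N2-C4, 2.21 Å. The finished ring has N9-C3 measuring 1.40 Å at the product end of the path and N2-C4 measuring 1.44 Å. The motion across the saddle point involves both new bonds: of the stretching of the two forming bonds in the imaginary mode, N9-C3 makes up 54%.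

The second question concerns the position of the saddle point on the path. The charges are IAO charges and the bond orders are of Wiberg's kind, in the IAO basis, at B3LYP-D3(BJ)/def2-SVP. For the bond at N9, N9-C3 has covered 29% of the way to its product bond order at the transition state, and for the bond at N2, N2-C4 has covered 30% of the way to its product bond order. At the transition state, N2-C4 and N9-C3 are about equally far along. The two forming bonds have made 30% of their change in bond order on average at the transition state. The blind forecast that the transition state would be central does not hold: the saddle point is early. The bonds already present in the two partners have also moved by this point, and the saddle point carries a bond order of 2.47 for C3-C4 at the transition state, a bond order of 1.30 for N9-N6 and a bond order of 1.33 for N2-N6. Charge has passed between the partners as well: partner A has given up 0.13 e of charge at the transition state, and partner B has taken up 0.13 e of charge at the transition state. Among the frontier orbitals of the two partners, the gap from the HOMO of partner B to the LUMO of partner A at B3LYP-D3(BJ)/def2-SVP, 6.9 eV, is larger than the gap from the HOMO of partner A to the LUMO of partner B at B3LYP-D3(BJ)/def2-SVP, 6.5 eV.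

The third question is one of energy. Barriers are counted from the complex of the two partners; unless something else is named they are given in electronic energy, in the gas phase, at ωB97M-V/def2-TZVP//B3LYP-D3(BJ)/def2-SVP. The step as a whole comes to a reaction energy of -50.7 kcal/mol in electronic energy between the minima at the two ends of the path at ωB97M-V/def2-TZVP//B3LYP-D3(BJ)/def2-SVP in the gas phase. The climb to the saddle point comes next. With the saddle point and the minima on both sides kept as optimised at B3LYP-D3(BJ)/def2-SVP, the barrier in electronic energy above the complex of the two partners in the gas phase comes to 16.7 kcal/mol at B3LYP-D3(BJ)/def2-SVP, 15.1 kcal/mol at PBE0-D3(BJ)/def2-SVP, 19.2 kcal/mol at ωB97X-D/def2-SVP, 21.9 kcal/mol at ωB97X-D/def2-TZVP and 19.2 kcal/mol at ωB97M-V/def2-TZVP. The blind forecast of 14.0 kcal/mol for the barrier in electronic energy above the complex of the two partners at ωB97M-V/def2-TZVP//B3LYP-D3(BJ)/def2-SVP in the gas phase came out 5.2 kcal/mol too low.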